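Two bonds to make, none to break, in `COc1ccc([C:2]#[N+:8][CH2-:1])cc1.FC(F)(F)C[C:3]#[CH:4]>>COc1ccc([C:2]2=[N:8][CH2:1][C:3](CC(F)(F)F)=[CH:4]2)cc1`: C2-C4 and C1-C3.

As drawn, from left to right, this step is a 1,3-dipolar cycloaddition of a nitrile ylide to an alkyne.

Going through the partners for my own reference. The ylide is `[CH2-:1][N+:8]#[C:2]c1ccc(OC)cc1`. C2 carries a phenyl ring with a methoxy group para to it and is triply bonded to N8. N8 has the formal positive charge and a single bond to C1, a methylene carbon with the formal negative charge. That makes C1 and C2 the two reacting ends of the ylide, with N8 between them.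

The alkyne is `[CH:4]#[C:3]CC(F)(F)F`, a terminal one. C4 bears one hydrogen, and C3 bears a methylene group that ends in a trifluoromethyl group. The pairing as drawn is worth writing down: aryl-bearing C2 meets the terminal carbon C4, and methylene carbon C1 meets the substituted carbon C3.

The product is `COc1ccc([C:2]2=[N:8][CH2:1][C:3](CC(F)(F)F)=[CH:4]2)cc1`, a neutral molecule with a new five-membered ring of C2, N8, C1, C3 and C4. C4-C3 is now a double bond, and the carbon-nitrogen triple bond of the ylide is now a double bond. C2 bears the aryl ring, N8 and C4. C1 is a ring methylene between N8 and C3. C3 bears the trifluoroethyl side chain, and C4 keeps its hydrogen beside its new bond to C2.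

The geometries come from B3LYP-D3(BJ)/def2-SVP; the barriers, electronic energies in the gas phase, count from the separated molecules.

The barrier of this step: 4.5 kcal/mol at B3LYP-D3(BJ)/def2-SVP; 7.3 kcal/mol at ωB97M-V/def2-TZVP; the move, +2.8 kcal/mol.

Over 143 steps of the class, computed alike, that change has a median of +2.8 kcal/mol; its middle eight tenths run from +2.2 kcal/mol to +3.5 kcal/mol: this step lies inside that span.

For a next step computed alike expect the barrier at ωB97M-V/def2-TZVP within 0.7 kcal/mol of its barrier at B3LYP-D3(BJ)/def2-SVP plus the class's median: it held in eight of ten or more of these steps.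

Taken as it is, this step's barrier at B3LYP-D3(BJ)/def2-SVP misses the one at ωB97M-V/def2-TZVP by 2.8 kcal/mol; the class's median added gives a sum of 7.3 kcal/mol, 0.0 kcal/mol away: within the allowance.

This step is one of the 143 steps counted.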